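Student: How high is the barrier when this chain closes on itself, and how close can someone get to it from the structures alone?

Tutor: Let us begin with what the forecaster could see, and what it could not. It had the drawn structures, the bonds that change, the level, the medium and the question. Every number of the calculation lay out of its sight. The step as drawn is `NC(=O)[C:1](/[CH:4]=[CH:2]/CCC[CH:5]=[CH2:8])=[CH2:6]>>NC(=O)[C:1]1=[CH:4][C@@H:2]2CCC[C@@H:5]2[CH2:8][CH2:6]1`.

As drawn, from left to right, this step is an intramolecular Diels-Alder reaction.

Here is how to read the labels. C6, C1, C4 and C2 make up the conjugated diene, with C6 as its methylene end. C1 carries the carboxamide group. From C2 a chain of three methylene carbons runs to C5, and C5 is doubly bonded to the terminal methylene C8. Two bonds form, C2-C5 and C6-C8, so C2 meets C5 and C6 meets C8. C2-C4, C1-C6 and C5-C8 each drop to a single bond, and C4-C1 rises to a double bond. The product is a six-membered ring fused to a five-membered ring, and the carboxamide group stands on the ring's remaining double bond.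

Now the forecast. The forecaster reasoned that the amide group would withdraw electron density from the diene. It expected only a modest electronic match with the unactivated alkene. It reasoned that the generic cost of reorganizing the bonds would govern the barrier. It expected the tether to offset part of that cost. The forecaster concluded that the step would be thermally feasible but not facile. The forecaster reasoned that the short tether would pull C5 close to C2. It expected C2-C5 to be the shorter forming bond and C6-C8 the longer one at the transition state. The forecaster pictured a central transition state, midway between reactant and product.

With that on the table, we can take the items one at a time: the barrier, then the lengths, then the look of the transition state. For all that comes next, energies are given in electronic energy at ωB97X-D/def2-TZVP//B3LYP-D3(BJ)/def2-SVP in the gas phase and a barrier is counted from the reactant at its lowest located minimum, unless something else is named.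

The climb to the saddle point comes out as a 23.5 kcal/mol barrier above the reactant at its lowest located minimum, in electronic energy at ωB97X-D/def2-TZVP//B3LYP-D3(BJ)/def2-SVP in the gas phase. The blind forecast of 27.0 kcal/mol for the barrier in electronic energy above the reactant at its lowest located minimum at ωB97X-D/def2-TZVP//B3LYP-D3(BJ)/def2-SVP in the gas phase proved 3.5 kcal/mol too high.

Past the saddle point stands a reaction energy that comes to -40.9 kcal/mol between the reactant and the product, each at its lowest located minimum, in electronic energy at ωB97X-D/def2-TZVP//B3LYP-D3(BJ)/def2-SVP in the gas phase.

Now look at the saddle point itself. It has a single imaginary frequency of 449i cm-1, and its ring fusion is cis. Take the two forming bonds one by one. The optimised structure has a C2-C5 distance of 2.42 Å at the transition state. The forecast of 2.15 Å for C2-C5 proved 0.27 Å too short. For the other forming bond, the structure has a C6-C8 distance of 2.14 Å. The forecast of 2.35 Å for C6-C8 proved 0.21 Å too long. For scale, the path ends with a C2-C5 distance of 1.55 Å at the product end of the path and a C6-C8 distance of 1.53 Å.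

Distances are one measure, and electrons give another. For this next stretch, the charges are IAO charges and the bond orders are of Wiberg's kind, in the IAO basis, at B3LYP-D3(BJ)/def2-SVP. The saddle point carries C2-C5 with a bond order of 0.26 at the transition state and C6-C8 with a bond order of 0.41. Along the old diene, the computed structure has C4-C1 with a bond order of 1.31, C2-C4 with a bond order of 1.55 and C1-C6 with a bond order of 1.43. The alkene bond appears as C5-C8 with a bond order of 1.54.

The two atoms at the ends of the new C6-C8 bond are worth a look. The diene end has a charge of -0.25 e on C6 at the reactant end of the path beside a charge of -0.22 e on C6 at the transition state. The alkene end has a charge of -0.29 e on C8 at the reactant end of the path beside a charge of -0.27 e on C8 at the transition state.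

Last comes the look of the transition state. Along the path the bonds change in one stage. C2-C5 has made 27% of its change in bond order at the transition state, and C6-C8 has made 41% of its change in bond order. On average the two forming bonds stand at 34% of their change in bond order, with a synchronicity of 0.80 at the transition state. The blind forecast that the transition state would be central does not hold: the transition state is early.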